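`C([C@H]1O[C@@H:5](n2cnc3c(NO)nc(nc32)N)[C@@:9]([O:2][C:3](C)=[O:6])(C)[C@@H]1O)O`

The bonds at issue are O6-H5, O2-C9 and C5-H5, in the step `C([C@H]1O[C@@H:5](n2cnc3c(NO)nc(nc32)N)[C@@:9]([O:2][C:3](C)=[O:6])(C)[C@@H]1O)O>>[C:3](=[O:2])([OH:6])C.ONc1nc(nc2c1ncn2[C:5]1O[C@H](CO)[C@@H](O)[C:9]=1C)N`. O6-H5 forms, while O2-C9 and C5-H5 break. The reaction is a loss of acetic acid from an acetate. The drawn structures demand further changes. C3-O6 falls to a single bond and C3-O2 turns into a double bond, so the two oxygens of the acetate exchange roles: O6, the carbonyl oxygen of the reactant, becomes the hydroxyl oxygen of the acid, and O2, the oxygen that links the acetate to the ring, becomes its carbonyl oxygen. C9-C5 turns into a double bond inside the ring.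

The reactant's ring holds five atoms, one of them an oxygen. C9 bears O2 and a methyl group. C5 bears H5, the ring oxygen and a nitrogen of the fused bicyclic base. The carbon on the other side of C9 bears a hydroxyl group. H5 has to change partner, from C5 to O6, and these two atoms belong to different parts of the reactant, joined through C3, O2 and C9.

How far has O2-C9 opened at the transition state? How far has H5 left C5, and how close has it come to O6? What bond orders do the three bonds reach there, and how much double-bond character stands between C9 and C5? How high does the barrier lie, and where do the products lie in energy?

In the reactant the computed structure shows O2-C9 at 1.46 Å in the path's first minimum and a C5-H5 distance of 1.09 Å at the reactant end. The saddle point shows 1.36 Å for O6-H5 and 2.16 Å for O2-C9 and 1.28 Å for C5-H5. On how far each bond has changed, bond orders are of Wiberg's kind, taken from GFN2-xTB. The three bonds that form or break stand at an O6-H5 bond order of 0.33 at the saddle, an O2-C9 bond order of 0.21 and a C5-H5 bond order of 0.48. Within the acetate unit the calculation gives a C3-O6 bond order of 1.44 and a C3-O2 bond order of 1.46. Between the two ring carbons stands a C9-C5 bond order of 1.27.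

Both geometries and energies were obtained with a neural network potential named OrbMol v2. The potential mimics ωB97M-V in def2-TZVPD. Each electronic energy includes a correction from a small network trained on similar steps at the potential's target DFT level. Now the energies: the scale is gas-phase electronic energy, from the minimum on the reactant side. For this step the calculation gives a 46.7 kcal/mol barrier. The balance of the step is a -6.6 kcal/mol reaction energy from start to end of the path, the products lying together as one complex. The path started from one starting conformer. Zero-point energy is left out of the electronic energies, while a hydrogen moves in this step. Not drawn is a hydrogen bond at the end, from the former H5 to a ring nitrogen. A hydrogen bond that is not drawn joins a hydroxyl hydrogen to O2 at all three points.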